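Begin at the reactant end of the path, before any bond has started to change. The step as drawn is `CO[B:4](OC)[CH2:3][C:1](c1ccc(C#N)cc1)=[O:7]>>CO[B:4](OC)[O:7][C:1](c1ccc(C#N)cc1)=[CH2:3]`. The step drawn here, read from left to right, is a 1,3-shift of boron from carbon to oxygen in an alpha-boryl ketone.

What do you have on the left? Start at B4. This boron carries three groups: two methoxy groups, each joined through its oxygen, and the methylene carbon C3. C3 bears two hydrogens and has two heavy neighbours, B4 on one side and C1 on the other. C1 is the carbonyl carbon: it holds O7 by a double bond, C3 by a single bond, and a benzene ring as its third substituent. That ring carries a cyano group para to C1. And O7 at this end of the path? It has one neighbour, C1, and stands apart from the boron.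

Now look across to the right. B4 still carries its two methoxy groups, and its third neighbour is now O7. C3 has become a terminal methylene, with two hydrogens and C1 as its one heavy neighbour. C1 keeps its benzene ring with the cyano group, and it now stands between O7 and C3. The product is one molecule, as the reactant is: you can check that nothing leaves and nothing comes in.

Which bonds change? Take them one at a time, all among the four labelled atoms. B4-O7 forms. B4-C3 breaks. C3-C1 rises to a double bond. C1-O7 drops to a single bond.

Count the neighbours of B4 on either side and you get three each time: the boron trades one partner, C3, for another, O7. The two methoxy groups stay on B4 from end to end, and the benzene ring with its cyano group stays on C1.

So you have the two ends of the path and the four bonds between them. Where along that path does the saddle point of this step lie?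

A bond's progress is the share made of its change in Wiberg bond order from end to end of the path; the energies, electronic, in the gas phase, at B3LYP-D3(BJ)/def2-SVP, count from the minimum at the reactant end of the path. 29.7 kcal/mol up to the saddle point, -10.4 kcal/mol from end to end of the path. The saddle point in numbers: B4-O7 1.60 Å (bond order 0.63) and B4-C3 1.89 Å (bond order 0.50). At the saddle point the two forming and breaking bonds have come 53% of their way on the mean; its class, 32 steps computed alike, has a median of 52%, with eight of ten from 50% to 54%: this step lies at the upper edge of that span, within a point of its end. These steps split at their median reaction energy, -14.0 kcal/mol: the more downhill half has its saddle points at a median of 51%, the other half at 52%: within a point of each other: in this class the two halves do not part; this step is of the less downhill half. Beside two other classes computed alike, from the most downhill on, each with its median reaction energy and the median of how far the bonds have come at its saddle points: 229 steps of the kind a diimide reduction of an alkene: -71.4 kcal/mol, 21%; this step's own class, 32 steps: -14.0 kcal/mol, 52%; 159 steps of the kind a loss of dihydrogen from a five-membered ring (a 1,4-elimination across the ring): +9.0 kcal/mol, 47%. On a next step of this step's class allow for 2 points to either side of the class's median: eight of ten or more of its steps lie within that.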